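Read the groups off the drawing, and you see one nitrogen that carries a formyl group on one side and an allyl group on the other, in this step: `C=[CH:3][CH2:4][NH:7][CH:2]=O>>[NH:7]=[CH2:4].C=[CH:3][CH:2]=O`. The class of this step gathers steps that start from one molecule, drawn from two public data sets and recomputed alike, in each of which, as here, a carbon-carbon bond forms, a carbon-carbon bond breaks, a carbon-nitrogen bond breaks and a carbon-nitrogen single bond becomes a double bond. For the class it counts which bonds change and which of them share an atom, nothing else in the molecule; no member has more than 10 non-hydrogen atoms.

What sits on each reacting atom? C2 is the formyl carbon: it bears a doubly bonded oxygen, one hydrogen and a bond to N7. N7 bears one hydrogen and links C2 to C4. C4 is a methylene carbon with two hydrogens. C3, its neighbour in the allyl group, bears one hydrogen and is joined by a double bond to the terminal methylene, so you have a vinyl group on C4.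

Which bonds change, then? C2-C3 forms, and that joins the formyl carbon to the vinyl carbon. C4-C3 breaks. N7-C2 breaks. C4-N7 rises to a double bond. Where are the reacting atoms at the saddle point? C2, C3, C4 and N7 form a ring of four atoms there. And what do you get at the end? You get two molecules from one: an imine, with N7 and its hydrogen doubly bonded to C4, and propenal, an unsaturated aldehyde, whose formyl carbon C2 now bears C3.

Barriers from the minimum at the reactant end of the path, in electronic energy, in the gas phase, on geometries optimised at B3LYP-D3(BJ)/def2-SVP. From B3LYP/def2-SVP to B3LYP-D3(BJ)/def2-SVP this step's barrier goes from 95.4 kcal/mol to 95.0 kcal/mol: by -0.4 kcal/mol. Among the 162 steps of its class computed alike the median move is -0.6 kcal/mol; between -1.7 kcal/mol and +0.2 kcal/mol lie eight of ten: this step lies inside that span. A median move of -0.6 kcal/mol is less than the scatter around it: the allowance counts for more than the median; for a next step of this class computed alike, add the class's median to its barrier at B3LYP/def2-SVP and allow 1.1 kcal/mol either way for the barrier at B3LYP-D3(BJ)/def2-SVP: eight of ten or more of the counted steps lay inside. 0.4 kcal/mol is this step's miss with nothing added, 0.2 kcal/mol its miss with the median added (95.4 kcal/mol gives 94.8 kcal/mol, against 95.0 kcal/mol at B3LYP-D3(BJ)/def2-SVP); the second is within the allowance. The 162 steps counted include this step.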